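I start at the reactant end, with the two molecules as drawn. The step I have to work through is `[N-:7]=[N+:5]=[O:1].COc1cccc([C:4]#[CH:6])c1>>COc1cccc(-[c:4]2[n:7][n:5][o:1][cH:6]2)c1`.

I read the left side. Three atoms make the chain of the first molecule: N7, N5, O1. N7 carries a formal negative charge and N5 a formal positive one. O1 carries none. Both links of that chain are drawn double. Now the second molecule. C4 and C6 share a triple bond. C6 carries one hydrogen. C4 carries a benzene ring, and that ring bears a methoxy group.

Now the right side. I find a five-membered ring, and I walk round it: C4, N7, N5, O1, C6, and back to C4. The benzene ring is still attached to C4. The hydrogen is still on C6. The right side carries no formal charges.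

The step drawn here, read from left to right, is a 1,3-dipolar cycloaddition of nitrous oxide to an alkyne.

I commit to the bookkeeping. Two bonds form: O1-C6 and N7-C4. The labels tell me which end goes where. O1 goes to C6, the alkyne carbon that holds the hydrogen. N7 goes to C4, the alkyne carbon that holds the benzene ring. O1-N5, N5-N7 and C6-C4 join atoms that are already bonded on the left.

Now I need numbers, and I fix what they mean. Energies are given in electronic energy at B3LYP-D3(BJ)/def2-SVP in the gas phase and a barrier is counted from the complex of the two partners, unless something else is named. The bond orders are of Wiberg's kind, in the IAO basis and the charges are IAO charges.

I go along the path and keep my eyes on two pairs of atoms, O1 with C6 and N7 with C4. 26% of the way along the stretch of the path in which the bonds change, the electronic energy at B3LYP-D3(BJ)/def2-SVP in the gas phase lies 27.9 kcal/mol above the complex of the two partners; O1-C6 measures 2.17 Å (bond order 0.23), N7-C4 measures 2.16 Å (0.27).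

Where does the transition state lie? 33% of the stretch of the path in which the bonds change lies before the transition state.

How high is it? The calculation gives a 28.5 kcal/mol barrier in electronic energy above the complex of the two partners at B3LYP-D3(BJ)/def2-SVP in the gas phase, with a 32.5 kcal/mol barrier in electronic energy above the complex of the two partners at ωB97M-V/def2-TZVP//B3LYP-D3(BJ)/def2-SVP in the gas phase right beside it.

How far have the two new bonds come there? Early or late is judged here by the bond orders: on average the two forming bonds have come 27% of their way at the transition state (early under 40%, late over 60%), which makes it early; the place on the way, in per cent of the stretch, is a second measure.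

I note the shape of the path. Along the path the bonds change in one stage.

I pass the top and stay with the same atoms, O1 and C6, N7 and C4. 77% of the way along the stretch of the path in which the bonds change, the electronic energy at B3LYP-D3(BJ)/def2-SVP in the gas phase lies 5.1 kcal/mol below the complex of the two partners; O1-C6 measures 1.65 Å (bond order 0.86), N7-C4 measures 1.63 Å (0.94).

From the point at 77% of that stretch the energy has 35.4 kcal/mol yet to fall to the minimum at the product end of the path. The step carries a -40.5 kcal/mol reaction energy in electronic energy between the minima at the two ends of the path at B3LYP-D3(BJ)/def2-SVP in the gas phase.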